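Seeing `C/[CH:3]=[O+:9]/[O-:4].CO/[CH:1]=[CH:8]/[N+](=O)[O-]>>CO[C@@H:1]1[C@@H:3](C)[O:9][O:4][C@H:8]1[N+](=O)[O-]`, the forecaster reasoned that a three-atom dipole would meet a two-atom partner and that a ring would close in one act. The step drawn here, read from left to right, is a 1,3-dipolar cycloaddition of a carbonyl oxide to an alkene. Partner A is `C/[CH:3]=[O+:9]/[O-:4]`, which bears C3, O4 and O9, and partner B is `CO/[CH:1]=[CH:8]/[N+](=O)[O-]`, which bears C1 and C8.

In partner A, C3 carries a methyl group and a hydrogen and is drawn double to O9, which bears the formal positive charge, while the terminal O4 bears the formal negative charge. In partner B, C1 carries the methoxy group, C8 carries the nitro group, and the two carbons are joined by a double bond. Two bonds form, C3-C1 and O4-C8. C3-O9 drops to a single bond, and C1-C8 drops to a single bond. The product as drawn is a five-membered ring with two adjacent oxygens.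

The forecaster reasoned, mistakenly, that the methoxy group would make C1 the electron-rich end of the alkene and that the nitro group would make C8 the electron-poor end; in fact these groups make C8 the electron-rich end and C1 the electron-poor end. It reasoned that O4 would be the nucleophilic end of the dipole and that C3 would be the electrophilic end. The forecaster concluded that O4 should attack C8 and that C1 should attack C3. The forecaster argued that a pairing matched in both directions, as its mistaken view of the alkene made this one seem, should make the two bonds form unevenly. It expected a transition state with O4-C8 already fairly well formed and C3-C1 still long. The forecaster judged that a very reactive dipole with a small gap to its partner orbitals should face a low barrier from the complex of the two partners. It concluded that the transition state would be early.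

Now the calculation, one item at a time, beginning with the geometry of the saddle point. The path has a single stage, and its saddle point has a single imaginary frequency of 354i cm-1. The shape there is endo. The carbon-carbon contact comes out as a C3-C1 distance of 2.23 Å at the transition state; the forecast of 2.65 Å for C3-C1 is 0.42 Å longer than the calculated value. For the oxygen-carbon contact the optimised structure has an O4-C8 distance of 2.17 Å, and the forecast of 2.05 Å for O4-C8 is 0.12 Å shorter than the calculated value and counts as a hit. C3-C1 makes up 55% of the stretching of the two forming bonds in the imaginary mode, and O4-C8 makes up 45% of the stretching of the two forming bonds in the imaginary mode. The path ends with a C3-C1 distance of 1.55 Å at the product end of the path and an O4-C8 distance of 1.38 Å.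

The electronic side comes next, and by bond order is meant the Wiberg bond order in the IAO basis, by charge the IAO charge, at B3LYP-D3(BJ)/def2-SVP. The bond order of C3-C1 at the transition state, 0.31, and that of O4-C8, 0.26, are about the same. Of the two bonds drawn double in the partners, the same point has a C3-O9 bond order of 1.31 at the transition state and a C1-C8 bond order of 1.45. C3-C1 has covered 33% of the way to its product bond order, and O4-C8 has covered 24% of the way to its product bond order. On average the two forming bonds stand at 28% of their change in bond order, with a synchronicity of 0.85 at the transition state. Concerning the position of the saddle point on the path, the blind forecast that the transition state would be early holds: this is an early transition state.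

The energies remain. Energies are given in free energy (harmonic, 1 atm) at ωB97M-V/def2-TZVP//B3LYP-D3(BJ)/def2-SVP in the gas phase, unless something else is named, and a barrier is counted from the complex of the two partners. The step comes with a reaction energy in free energy (harmonic, 1 atm) between the minima at the two ends of the path at ωB97M-V/def2-TZVP//B3LYP-D3(BJ)/def2-SVP in the gas phase that comes to -38.9 kcal/mol. For the climb to the saddle point the calculation gives an 18.9 kcal/mol barrier in free energy (harmonic, 1 atm) above the complex of the two partners at ωB97M-V/def2-TZVP//B3LYP-D3(BJ)/def2-SVP in the gas phase. The blind forecast of 11.0 kcal/mol for the barrier in free energy (harmonic, 1 atm) above the complex of the two partners at ωB97M-V/def2-TZVP//B3LYP-D3(BJ)/def2-SVP in the gas phase lies 7.9 kcal/mol under the calculated value.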